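Which bonds have to be made and which broken in `C/[N+:3]([CH2-:9])=[CH:1]/C#N.CO[C:6](C)=[CH2:2]>>CO[C@@:6]1(C)[C@@H:1](C#N)[N:3](C)[CH2:9][CH2:2]1`? The step drawn here, read from left to right, is a 1,3-dipolar cycloaddition of an azomethine ylide to an alkene. Two bonds have to be made, C1-C6 and C9-C2. C6-C2 and C1-N3 each drop to a single bond, and no bond breaks outright. One molecule, `C/[N+:3]([CH2-:9])=[CH:1]/C#N`, is the ylide. Its reacting unit runs from C9 through N3 to C1. C9 is a methylene carbon with two hydrogens and a formal minus charge. N3 carries a formal plus charge and a methyl group, and is double-bonded to C1. C1 carries one hydrogen and the cyano group. The other molecule, `CO[C:6](C)=[CH2:2]`, is the alkene, with its double bond between C6 and C2. C6 carries a methoxy group and a methyl group, and has no hydrogen. C2 is a methylene end with two hydrogens and no other substituent. The labels pair the ends: C1, with the cyano group, joins C6, with the methoxy and methyl groups, and the two methylene carbons, C9 and C2, join each other. The product, `CO[C@@:6]1(C)[C@@H:1](C#N)[N:3](C)[CH2:9][CH2:2]1`, is a saturated five-membered ring made of C1, C6, C2, C9 and N3, and it holds both new bonds. N3 is now a neutral amine nitrogen with its methyl group, and the formal charges are gone. C1 and C6 are now neighbouring ring carbons and stereocentres, each with its configuration as drawn, and C9 and C2 are neighbouring methylene groups. Both barriers are electronic energies in the gas phase, counted from the separated molecules, on geometries from B3LYP-D3(BJ)/def2-SVP. The transition state computed for this step is the endo one. Endo and exo go by the alkene's methyl group here, and not by its ether group. At M06-2X/def2-TZVP this step's barrier is 9.9 kcal/mol, at ωB97M-V/def2-TZVP 10.0 kcal/mol: a move by +0.1 kcal/mol. That move has a median of -0.3 kcal/mol in its class (61 steps computed alike) and runs from -0.7 kcal/mol to 0.0 kcal/mol in eight of ten: this step lies over the upper end of that span. Between M06-2X/def2-TZVP and ωB97M-V/def2-TZVP the class's median move is small, -0.3 kcal/mol: on a next step of this class computed alike it is the allowance that counts: 0.4 kcal/mol around the barrier at M06-2X/def2-TZVP with the median added, as in eight of ten or more of these steps. For this step too the sum came within the allowance: 9.6 kcal/mol, 0.4 kcal/mol from its barrier at ωB97M-V/def2-TZVP; the allowance is the longer of the span's two sides, so a step beyond the span's nearer end can still lie within the allowance; without the median added the miss is 0.1 kcal/mol; this step is one of the 61 steps counted.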